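Both paths start from the same two molecules, the nitrone `CC(=O)/[CH:5]=[N+:7](/C)[O-:9]` and the terminal alkyne `C1CC1[C:8]#[CH:1]`. In the nitrone, C5 carries an acetyl group and a hydrogen and is double-bonded to N7. N7 carries a methyl group and the formal positive charge, and it is joined to O9, which carries the formal negative charge. In the alkyne, a triple bond joins C8 and C1; C8 bears the cyclopropyl ring and C1 bears a hydrogen. C5 and O9, the two ends of the nitrone, each have to bond to one alkyne carbon, and either way the product holds a five-membered ring of C5, N7, O9 and the two alkyne carbons. On both paths C5-N7 drops to a single bond, and the triple bond between C8 and C1 ends as a double bond in the ring. The two transition states also share a shape: the reacting atoms form a ring of five atoms, and the carbonyl group on C5 is s-trans, with its oxygen on the side of its bond to C5 away from the double bond C5-N7.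

The fork lies in which alkyne carbon goes to which end of the nitrone. The substituted carbon at carbon path is drawn as `CC(=O)/[CH:5]=[N+:7](/C)[O-:9].C1CC1[C:8]#[CH:1]>>CC(=O)[C@@H:5]1[N:7](C)[O:9][CH:1]=[C:8]1C1CC1`, and its product is `CC(=O)[C@H:5]1[C:8](C2CC2)=[CH:1][O:9][N:7]1C`. Here C5-C8 forms and O9-C1 forms, and the carbon with the cyclopropyl ring ends up bonded to C5. The substituted carbon at oxygen path is drawn as `CC(=O)/[CH:5]=[N+:7](/C)[O-:9].C1CC1[C:8]#[CH:1]>>CC(=O)[C@@H:5]1[N:7](C)[O:9][C:8](C2CC2)=[CH:1]1`, and its product is `CC(=O)[C@H:5]1[CH:1]=[C:8](C2CC2)[O:9][N:7]1C`. Here C5-C1 forms and O9-C8 forms, and the carbon with the cyclopropyl ring ends up bonded to O9. The two products have the same atoms and the same ring size and differ in the place of that substituent. Three questions stand open. How far have the new bonds come at each transition state? How high does each barrier lie above the common starting point? What distinguishes the two transition states from each other?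

The bond orders are of Wiberg's kind, in the IAO basis and the charges are IAO charges, at B3LYP-D3(BJ)/def2-SVP. Take the path that joins C5 to C8 and O9 to C1: at its saddle point, O9-C1 and C5-C8 are about equally far along at the transition state of the substituted carbon at carbon path. For the position of the saddle points along the reaction, the transition state is early in both paths. Setting the path that joins C5 to C1 and O9 to C8 beside it, the two paths are about the same in the mean share of their change in bond order that the two forming bonds have made and the charge on C5, all at the transition state.

How high, then, are the two barriers? Energies are given in electronic energy at ωB97M-V/def2-TZVP//B3LYP-D3(BJ)/def2-SVP in the gas phase and a barrier is counted from the separated molecules, unless something else is named. Side by side, from the substituted carbon at oxygen path to the substituted carbon at carbon path the barrier in electronic energy above the separated molecules at ωB97M-V/def2-TZVP//B3LYP-D3(BJ)/def2-SVP in the gas phase goes up by 1.1 kcal/mol, from 11.6 kcal/mol to 12.7 kcal/mol. The substituted carbon at oxygen path is favoured over the substituted carbon at carbon path, of the paths computed.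

How evenly have the two new bonds grown at each saddle point? The synchronicity at the transition state of the substituted carbon at oxygen path, 0.90, is smaller than that at the transition state of the substituted carbon at carbon path, 0.96. How is charge spread over O9 and the alkyne carbons? The computed structure has O9 with a charge of -0.40 e at the transition state of the substituted carbon at carbon path, C8 with a charge of -0.07 e and C1 with a charge of -0.17 e. The other saddle point has O9 with a charge of -0.42 e at the transition state of the substituted carbon at oxygen path, C1 with a charge of -0.28 e and C8 with a charge of 0.03 e.

What of the two ring products themselves? The reaction energy in electronic energy between the separate, relaxed molecules of the two sides at ωB97M-V/def2-TZVP//B3LYP-D3(BJ)/def2-SVP in the gas phase on the substituted carbon at oxygen path, -51.5 kcal/mol, is lower than that on the substituted carbon at carbon path, -48.8 kcal/mol. One further pair of barriers stands beside the gap given above: the barrier in electronic energy above the separated molecules at B3LYP-D3(BJ)/def2-SVP in the gas phase on the substituted carbon at oxygen path, 8.3 kcal/mol, and that on the substituted carbon at carbon path, 8.5 kcal/mol, are about the same.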